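The question: which bonds change in `O=c1o[cH:9][c:6](-c2ccccc2)[cH:2][cH:1]1.FC(F)(F)[C:7]#[CH:3]>>O=C1O[C@@H:9]2[C:6](c3ccccc3)=[CH:2][C@H:1]1[CH:3]=[C:7]2C(F)(F)F`, and how does the barrier of this step stand between two kinds of calculation? The step drawn here, read from left to right, is a Diels-Alder reaction of a 2-pyrone with an alkyne. In the pyrone, C1 carries a hydrogen and is bonded to the carbonyl carbon of the ester group in the ring, while C9 carries a hydrogen and is bonded to the ring oxygen. Between them lie C2, which carries a hydrogen, and C6, which carries the phenyl group and is bonded to C9. The pyrone `O=c1[cH:1][cH:2][c:6](-c2ccccc2)[cH:9]o1` is a six-membered ring of five carbons and one oxygen. Its partner `[CH:3]#[C:7]C(F)(F)F` is a terminal alkyne: C3 carries a hydrogen, and C7 carries the trifluoromethyl group. Written with alternating bonds, the pyrone ring has double bonds at C1-C2 and C6-C9 and a single bond at C2-C6. Two bonds form: C1-C3 joins the ring carbon next to the carbonyl carbon to the alkyne end that carries hydrogen, and C9-C7 joins the ring carbon next to the ring oxygen to the alkyne end that carries the trifluoromethyl group. C1-C2 drops to a single bond, C6-C9 drops to a single bond, and C2-C6 rises to a double bond. C3-C7, the triple bond of the alkyne, becomes a double bond. The product `O=C1O[C@@H:9]2[C:6](c3ccccc3)=[CH:2][C@H:1]1[CH:3]=[C:7]2C(F)(F)F` has a new carbon ring through C1, C2, C6, C9, C7 and C3, and the ester group now bridges C1 and C9, each of which still bears its hydrogen. On geometries from B3LYP-D3(BJ)/def2-SVP throughout: electronic energies in the gas phase, with barriers from the separated molecules. This step's barrier is 22.4 kcal/mol at B3LYP/def2-SVP and 12.8 kcal/mol at B3LYP-D3(BJ)/def2-SVP: it moves by -9.6 kcal/mol. The 30 steps of its class computed alike show -10.4 kcal/mol in the median for that change, eight of ten between -11.1 kcal/mol and -9.5 kcal/mol: this step lies inside that span. The barrier at B3LYP/def2-SVP with the class's median added came within 0.9 kcal/mol of the barrier at B3LYP-D3(BJ)/def2-SVP in eight of ten or more of these steps: allow for as much on a next step of the class. This step's own sum, 12.0 kcal/mol, misses its barrier at B3LYP-D3(BJ)/def2-SVP by 0.8 kcal/mol: within the allowance; with nothing added the two barriers lie 9.6 kcal/mol apart; this step is itself among the 30 steps counted.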